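How high is the barrier of this step, when I keep meeting several numbers for the same saddle point?

Let us start with the drawing: `C/[CH:2]=[CH:8]/[CH:7]=[O:6].CS[CH:3]=[CH2:4]>>CS[C@@H:3]1[O:6][CH:7]=[CH:8][C@@H:2](C)[CH2:4]1`. In the first molecule C2 carries a methyl group and is double-bonded to C8, and C8 is joined to C7, the aldehyde carbon that bears O6. In the second molecule C3 carries the methylthio group and is double-bonded to C4, a methylene end. Two new bonds close, C2-C4 and O6-C3, and the product holds a ring of six atoms. C7-O6, C2-C8 and C4-C3 each drop to a single bond, and C8-C7 rises to a double bond.

The step drawn here, read from left to right, is a hetero-Diels-Alder reaction of a heterodiene with an alkene. The saddle point we are asking about has the exo shape.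

From these structures the forecaster reasoned that the carbonyl would pull density out of the aldehyde's conjugated system. It reasoned that the sulfur lone pair would feed the double bond of the other partner. It judged sulfur a weaker donor than an ether oxygen would be. The methyl group on C2 should add a small cost as well. The forecaster argued that trading two pi bonds for two sigma bonds would release a lot of energy. It expected the aldehyde's lost conjugation to take back part of that.

Now for the numbers. Unless the sentence names something else, read every energy as electronic energy at ωB97M-V/def2-TZVP on geometries from B3LYP-D3(BJ)/def2-SVP in the gas phase and every barrier as measured from the separated molecules. On that footing the calculation arrives at a barrier that comes to 20.2 kcal/mol above the separated molecules, in electronic energy at ωB97M-V/def2-TZVP//B3LYP-D3(BJ)/def2-SVP in the gas phase. The blind forecast of 23.0 kcal/mol for the barrier in electronic energy above the separated molecules at ωB97M-V/def2-TZVP//B3LYP-D3(BJ)/def2-SVP in the gas phase was 2.8 kcal/mol too high.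

Where the count starts is a choice of its own. Taking the complex as the start, the same saddle point shows a barrier that comes to 24.3 kcal/mol above the complex of the two partners, in electronic energy at ωB97M-V/def2-TZVP//B3LYP-D3(BJ)/def2-SVP in the gas phase. The distance between the two zeros can be stated at the level of the geometries as well. Counted from the complex of the two partners the barrier in electronic energy at B3LYP-D3(BJ)/def2-SVP in the gas phase is 7.4 kcal/mol higher than counted from the separated molecules. One caution: in a basis of this size each partner borrows the other's basis functions once the two are close, which lowers the complex and the transition state by a few kcal/mol against the separated molecules (basis-set superposition).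

Now keep every geometry fixed and change only the method. On the geometries optimised at B3LYP-D3(BJ)/def2-SVP, the saddle point's and those of the minima on both sides, the barrier in electronic energy above the separated molecules in the gas phase comes to 12.6 kcal/mol at B3LYP-D3(BJ)/def2-SVP, 20.7 kcal/mol at B3LYP/6-31G(d), 10.7 kcal/mol at PBE0-D3(BJ)/def2-SVP, 14.0 kcal/mol at PBE0-D3(BJ)/def2-TZVP and 20.2 kcal/mol at ωB97M-V/def2-TZVP. Taking the shifts one at a time, in electronic energy in the gas phase, the change from B3LYP-D3(BJ)/def2-SVP to B3LYP/6-31G(d)//B3LYP-D3(BJ)/def2-SVP raises the barrier, counted from the separated molecules, by 8.1 kcal/mol. Next, in electronic energy in the gas phase, the change from B3LYP-D3(BJ)/def2-SVP to PBE0-D3(BJ)/def2-SVP//B3LYP-D3(BJ)/def2-SVP lowers the barrier, counted from the separated molecules, by 1.9 kcal/mol. Third, in electronic energy in the gas phase, the change from B3LYP-D3(BJ)/def2-SVP to PBE0-D3(BJ)/def2-TZVP//B3LYP-D3(BJ)/def2-SVP raises the barrier, counted from the separated molecules, by 1.4 kcal/mol.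

That leaves the place where the step leads. The geometries' own level gives a reaction energy of -22.9 kcal/mol between the minima at the two ends of the path, in electronic energy at B3LYP-D3(BJ)/def2-SVP in the gas phase. The path ends at a reaction energy of -25.9 kcal/mol between the minima at the two ends of the path, in electronic energy at ωB97M-V/def2-TZVP//B3LYP-D3(BJ)/def2-SVP in the gas phase. The separated species show a reaction energy of -30.0 kcal/mol between the separate, relaxed molecules of the two sides, in electronic energy at ωB97M-V/def2-TZVP//B3LYP-D3(BJ)/def2-SVP in the gas phase. The blind forecast of -21.0 kcal/mol for the reaction energy in electronic energy between the separate, relaxed molecules of the two sides at ωB97M-V/def2-TZVP//B3LYP-D3(BJ)/def2-SVP in the gas phase was 9.0 kcal/mol too high.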